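Student: How high is the barrier of this rearrangement, and how far does the number depend on the level at which it is evaluated?

Tutor: Begin with the ring of atoms in which the bonds change. In `COC/[CH:8]=[CH:4]/[O:2][CH2:6][CH:1]=[CH2:7]` the chain runs C8, C4, O2, C6, C1, C7, and its two ends, C8 and C7, are still unconnected. Read the drawn structures of `COC/[CH:8]=[CH:4]/[O:2][CH2:6][CH:1]=[CH2:7]>>COC[C@H:8]([CH2:7][CH:1]=[CH2:6])[CH:4]=[O:2]` one bond at a time. C8-C7 forms. O2-C6 breaks. C4-O2 rises to a double bond, which gives the aldehyde group of `[CH2:6]=[CH:1][CH2:7][C@H:8]([CH:4]=[O:2])COC`. C6-C1 rises to a double bond as well. C8-C4 drops to a single bond, and C1-C7 drops to a single bond. At the saddle point the reacting atoms form a ring of six atoms, and its shape is a chair. The methoxymethyl group stands on C8 and takes no part in the bond changes; C8 becomes the stereocentre of the product.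

The saddle point and the minima on both sides were optimised at B3LYP-D3(BJ)/def2-SVP in the gas phase. Each of the other two levels is a single point on those structures. What does each of them make of the barrier? What does each make of the reaction energy? By how much does each differ from the geometry's own level?

An energy needs a convention, and here it is: barriers are counted from the reactant at its lowest located minimum; unless something else is named they are given in electronic energy, in the gas phase, at B3LYP-D3(BJ)/def2-SVP.

Now the barriers, one level after another: keeping the structures of the saddle point and of the minima on both sides as B3LYP-D3(BJ)/def2-SVP gave them, the barrier in electronic energy above the reactant at its lowest located minimum in the gas phase is 27.4 kcal/mol at B3LYP-D3(BJ)/def2-SVP, 29.0 kcal/mol at PBE0-D3(BJ)/def2-TZVP and 33.0 kcal/mol at ωB97X-D/def2-TZVP.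

The reaction energies come next. At the geometry's own level the step has a -17.6 kcal/mol reaction energy in electronic energy between the separate, relaxed molecules of the two sides at B3LYP-D3(BJ)/def2-SVP in the gas phase. The second level yields a -17.0 kcal/mol reaction energy in electronic energy between the separate, relaxed molecules of the two sides at PBE0-D3(BJ)/def2-TZVP//B3LYP-D3(BJ)/def2-SVP in the gas phase. The third level yields a -17.8 kcal/mol reaction energy in electronic energy between the separate, relaxed molecules of the two sides at ωB97X-D/def2-TZVP//B3LYP-D3(BJ)/def2-SVP in the gas phase.

That leaves the shifts of the barrier, in the same order of levels. For the second level, set against B3LYP-D3(BJ)/def2-SVP, PBE0-D3(BJ)/def2-TZVP//B3LYP-D3(BJ)/def2-SVP raises the barrier, counted from the reactant at its lowest located minimum, by 1.6 kcal/mol, both in electronic energy in the gas phase. For the third level, set against B3LYP-D3(BJ)/def2-SVP, ωB97X-D/def2-TZVP//B3LYP-D3(BJ)/def2-SVP raises the barrier, counted from the reactant at its lowest located minimum, by 5.6 kcal/mol, both in electronic energy in the gas phase.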